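Bonds to be made and broken, named by label, come off this drawing: `O=[S:8](C1CC1)C1CC1.C[C:5](=[O:9])[O:4][OH:1]>>O=[S:8](C1CC1)(C1CC1)=[O:1].C[C:5]([OH:9])=[O:4]`. The step drawn here, read from left to right, is an oxidation of a sulfoxide to a sulfone by a peracid. The barrier is computed for the neutral sulfoxide and the neutral peracid in the gas phase, so it gives no rate, and this step alone does not show how a sulfoxide compares with its sulfide. The sulfoxide has S8 at its centre, with one oxygen drawn double to it and two cyclopropyl groups, each a three-membered carbon ring bound to S8 through one ring carbon. The peracid holds no ring as drawn: a methyl group sits on C5, O9 is doubly bound to C5, O4 is singly bound to C5, O1 is singly bound to O4, and H1 sits on O1. Neither molecule carries a formal charge. S8-O1 forms, joining the sulfur to the peroxide oxygen that carries H1. O1-O4 breaks, which cuts the peroxide link. O1-H1 breaks too, and H1-O9 forms on the oxygen drawn as the carbonyl oxygen of the peracid. C5-O9 drops to a single bond and O4-C5 rises to a double bond. New in the sulfone is O1 as a second doubly bound oxygen, which leaves S8 bearing two oxygens and two carbons. New in the carboxylic acid is O4 as its carbonyl oxygen, with O9 as its hydroxyl oxygen. The two barriers are taken from the separated molecules; one level serves throughout, B3LYP-D3(BJ)/def2-SVP, for geometries and harmonic frequencies too; free energies are for ideal gases at 1 atm each, 298.15 K; in this class two molecules meet at the saddle point. To reach a free energy of activation the electronic barrier is corrected for zero-point energy, for thermal enthalpy and, through minus the temperature times its change, for entropy. This step's barrier is 6.8 kcal/mol in electronic energy and 18.1 kcal/mol in free energy: a correction of +11.3 kcal/mol. Two molecules become one unit at the saddle point, so free motion turns into vibration: the entropy term alone comes to +11.2 kcal/mol. 53 steps of the class are counted: their median correction is +11.0 kcal/mol, and four of five run from +10.4 kcal/mol to +11.7 kcal/mol; this step's correction lies inside that range. For a further step of the class: its electronic barrier plus 11.0 kcal/mol, margin 0.7 kcal/mol: enough in at least four of five counted steps. For this step the sum is 17.8 kcal/mol, the computed barrier 18.1 kcal/mol: a gap of 0.3 kcal/mol, inside the margin.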